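Let us start with the bonds this step has to make and break, and put the reaction as drawn on the board: `CS(=O)(=O)[N:7]=[N+:1]=[N-:5].C[C:8]#[C:9]Br>>CS(=O)(=O)[n:7]1[n:1][n:5][c:9](Br)[c:8]1C`. N7-C8 forms, and N5-C9 forms. On the left we have a chain of three nitrogens, N7, N1 and N5, with the sulfonyl group on N7, a formal plus charge on N1 and a formal minus charge on N5. Its partner holds a triple bond, C8-C9, with the methyl group on C8 and the bromine on C9. In the product, the sulfonyl group stays on N7, the methyl group on C8 and the bromine on C9. The drawn product holds a five-membered ring of three nitrogens and two carbons.

As drawn, from left to right, this step is a 1,3-dipolar cycloaddition of an azide to an alkyne.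

How high is the barrier of this step? When we say "the barrier", which energy do we mean, and with which method? How far does the number move when we change one of these choices at a time?

Let us fix the ground before any number. Unless something else is named, an energy here is an electronic energy at ωB97M-V/def2-TZVP on geometries from B3LYP-D3(BJ)/def2-SVP in the gas phase and a barrier is counted from the separated molecules. For the bare electronic energy, then, we write down a 21.2 kcal/mol barrier in electronic energy above the separated molecules at ωB97M-V/def2-TZVP//B3LYP-D3(BJ)/def2-SVP in the gas phase.

Now we go through the kinds of energy on that one saddle point, taking them in turn. Zero-point energy comes in next, with a 21.9 kcal/mol barrier in electronic energy with zero-point energy above the separated molecules at ωB97M-V/def2-TZVP//B3LYP-D3(BJ)/def2-SVP in the gas phase. The enthalpy of activation is the difference in enthalpy between the saddle point and the separated molecules at a given temperature. For this step we write a 21.5 kcal/mol barrier in enthalpy above the separated molecules at ωB97M-V/def2-TZVP//B3LYP-D3(BJ)/def2-SVP in the gas phase. Free energy is the next entry on the board, as a 33.4 kcal/mol barrier in free energy (harmonic, 1 atm) above the separated molecules at ωB97M-V/def2-TZVP//B3LYP-D3(BJ)/def2-SVP in the gas phase. With the low modes handled after Grimme, we have a 34.1 kcal/mol barrier in free energy (low modes after Grimme, 1 atm) above the separated molecules at ωB97M-V/def2-TZVP//B3LYP-D3(BJ)/def2-SVP in the gas phase. Then we change the standard state, and the harmonic treatment appears as a 31.6 kcal/mol barrier in free energy (harmonic, 1 M) above the separated molecules at ωB97M-V/def2-TZVP//B3LYP-D3(BJ)/def2-SVP in the gas phase. The low-mode treatment at that standard state stands as a 32.2 kcal/mol barrier in free energy (low modes after Grimme, 1 M) above the separated molecules at ωB97M-V/def2-TZVP//B3LYP-D3(BJ)/def2-SVP in the gas phase.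

Now we leave the geometries alone and change only the method behind the energy. Level after level on the same structures (the saddle point and the minima on both sides, from B3LYP-D3(BJ)/def2-SVP), the barrier in electronic energy above the separated molecules in the gas phase reads 15.2 kcal/mol at B3LYP-D3(BJ)/def2-SVP, 18.7 kcal/mol at B3LYP-D3(BJ)/def2-TZVP, 24.7 kcal/mol at M06-2X/def2-TZVP, 15.9 kcal/mol at PBE0-D3(BJ)/def2-SVP and 21.2 kcal/mol at ωB97M-V/def2-TZVP. Let us read these against the level that made the geometries. For the first comparison, from B3LYP-D3(BJ)/def2-SVP to B3LYP-D3(BJ)/def2-TZVP//B3LYP-D3(BJ)/def2-SVP the barrier, counted from the separated molecules, rises by 3.5 kcal/mol; both barriers are in electronic energy in the gas phase. In the same way, from B3LYP-D3(BJ)/def2-SVP to M06-2X/def2-TZVP//B3LYP-D3(BJ)/def2-SVP the barrier, counted from the separated molecules, rises by 9.5 kcal/mol; both barriers are in electronic energy in the gas phase. Likewise, from B3LYP-D3(BJ)/def2-SVP to PBE0-D3(BJ)/def2-SVP//B3LYP-D3(BJ)/def2-SVP the barrier, counted from the separated molecules, moves by 0.7 kcal/mol: the two values count as about the same; both barriers are in electronic energy in the gas phase.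

One more column goes on the board, for the surrounding medium. For the first continuum, going from the gas phase to a conductor-like polarizable continuum model of acetonitrile at B3LYP-D3(BJ)/def2-SVP, in electronic energy, raises the barrier, counted from the separated molecules, by 2.3 kcal/mol. For the second, going from the gas phase to a conductor-like polarizable continuum model of toluene at B3LYP-D3(BJ)/def2-SVP, in electronic energy, raises the barrier, counted from the separated molecules, by 1.3 kcal/mol. For the third, going from the gas phase to the SMD (solvation model based on density) continuum model of toluene at B3LYP-D3(BJ)/def2-SVP, in electronic energy, moves the barrier, counted from the separated molecules, by 0.1 kcal/mol: the two values count as about the same.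

Where does the step lead? The step carries a reaction energy of -61.5 kcal/mol in electronic energy between the minima at the two ends of the path at B3LYP-D3(BJ)/def2-SVP in the gas phase. It also carries a reaction energy of -63.3 kcal/mol in electronic energy between the minima at the two ends of the path at ωB97M-V/def2-TZVP//B3LYP-D3(BJ)/def2-SVP in the gas phase.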